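`C=[CH:3][C:8](=O)C/[CH:9]=[CH:1]\N`

Two bonds have to be made, C8-C9 and C1-C3, and one has to be broken, C8-C3. The reactant `C=[CH:3][C:8](=O)C/[CH:9]=[CH:1]\N` carries a vinyl group whose inner carbon C3 is bonded to the carbonyl carbon C8; a methylene group links C8 to C9, and C9 is joined by a double bond to C1, the carbon that bears the amino group. In the product `C=[CH:3][C@@H:1](N)[C@H:9]1C[C:8]1=O` the vinyl group stands on C1. The carbonyl carbon C8 is bonded to C9, so C8, the methylene carbon and C9 make up a three-membered ring with the carbonyl oxygen still on C8. C1-C9 drops to a single bond. The vinyl group thus leaves C8 for C1 while C8 takes C9 in exchange, all in the same step. At the saddle point the reacting atoms C1, C3, C8 and C9 form a ring of four atoms. The saddle point and the minima on both sides of it were optimised at B3LYP-D3(BJ)/def2-SVP in the gas phase; each of the other levels is a single point on those structures.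

How high is the barrier of such an exchange, and how does the number differ from one level to another? A convention comes before the energies: what follows is electronic energy at B3LYP-D3(BJ)/def2-SVP in the gas phase wherever nothing else is named, with each barrier counted from the minimum at the reactant end of the path. For this step, the barrier in electronic energy above the minimum at the reactant end of the path in the gas phase, always with the saddle point and the minima on both sides as optimised at B3LYP-D3(BJ)/def2-SVP, comes to 83.2 kcal/mol at B3LYP-D3(BJ)/def2-SVP, 83.7 kcal/mol at B3LYP/def2-SVP, 84.4 kcal/mol at M06-2X/def2-TZVP and 85.9 kcal/mol at ωB97M-V/def2-TZVP.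

What does the product cost against the reactant? At the geometry's own level the step has a 27.9 kcal/mol reaction energy in electronic energy between the minima at the two ends of the path at B3LYP-D3(BJ)/def2-SVP in the gas phase. The calculation then yields a 27.9 kcal/mol reaction energy in electronic energy between the minima at the two ends of the path at B3LYP/def2-SVP//B3LYP-D3(BJ)/def2-SVP in the gas phase. Next comes a 24.5 kcal/mol reaction energy in electronic energy between the minima at the two ends of the path at M06-2X/def2-TZVP//B3LYP-D3(BJ)/def2-SVP in the gas phase. The fourth value is a 25.1 kcal/mol reaction energy in electronic energy between the minima at the two ends of the path at ωB97M-V/def2-TZVP//B3LYP-D3(BJ)/def2-SVP in the gas phase.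

The shifts of the barrier against the geometry's own level are taken in the same order of levels. In electronic energy in the gas phase, the change from B3LYP-D3(BJ)/def2-SVP to B3LYP/def2-SVP//B3LYP-D3(BJ)/def2-SVP moves the barrier, counted from the minimum at the reactant end of the path, by 0.5 kcal/mol, which counts as about the same. In electronic energy in the gas phase, the change from B3LYP-D3(BJ)/def2-SVP to M06-2X/def2-TZVP//B3LYP-D3(BJ)/def2-SVP raises the barrier, counted from the minimum at the reactant end of the path, by 1.2 kcal/mol. In electronic energy in the gas phase, the change from B3LYP-D3(BJ)/def2-SVP to ωB97M-V/def2-TZVP//B3LYP-D3(BJ)/def2-SVP raises the barrier, counted from the minimum at the reactant end of the path, by 2.7 kcal/mol.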